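We have on the board a bicyclic alcohol, a cyclopropane fused to a four-membered carbon ring that bears a hydroxyl group, and it goes over into cyclopentadiene and water: `C1[C@H:7]2[CH2:4][C@H:5]2[C@H:6]1[OH:1]>>C1[CH:7]=[CH:4][CH:5]=[CH:6]1.[OH2:1]`. As drawn, O1-H4 forms, while C4-H4, C7-C5 and O1-C6 break. For the water and the diene, the product end of the path is one complex in which the product molecules lie side by side.

In e, and in the order reactant end of the path, transition state, product end, the named atoms bear these IAO charges, at B3LYP-D3(BJ)/def2-SVP: H4 0.13, 0.29, 0.34; C4 -0.27, -0.40, -0.16; C7 -0.12, -0.05, -0.15; C5 -0.16, -0.16, -0.16; C6 0.11, 0.05, -0.15; O1 -0.53, -0.64, -0.69.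

C4 is the methylene carbon at the tip of the cyclopropane, bonded to C7 and C5, and of the three places it is at the transition state that C4 is most negative: by 0.13 e against the reactant end of the path, by 0.24 e against the product end. H4 is one of the two hydrogens on that methylene group, the one that ends up on the hydroxyl oxygen, and among the named atoms H4 has become more positive by 0.16 e on the way to the transition state, more than any other.

Once more in the order reactant end of the path, transition state, product end, the bonds that change have these Wiberg orders (IAO basis, at B3LYP-D3(BJ)/def2-SVP): O1-H4 0.00, 0.59, 0.87; C4-H4 0.95, 0.31, 0.01; C7-C5 0.94, 0.77, 0.01; O1-C6 0.98, 0.28, 0.00; C7-C4 0.99, 1.15, 1.80; C6-C5 0.98, 1.39, 1.80.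

O1-C6 is the bond that holds the hydroxyl group on the four-membered ring, and C7-C5 is the bond that the cyclopropane shares with that ring; in the calculation, of the bonds that form or break, O1-C6, which breaks, has come furthest at the transition state, 72% of its change in bond order, and C7-C5, which breaks, least, 18%.

The Wiberg orders of an atom's own changing bonds, summed at the reactant end of the path, then at the transition state, then at the product end: C4 (C4-H4 and C7-C4): 1.94, 1.46, 1.81, with its lowest value at the transition state; H4 (O1-H4 and C4-H4): 0.95, 0.90, 0.88, with less than 0.10 between the three.

Lowest at the transition state, by 0.10 or more against both ends, in 95, neither lowest nor highest by that much in 5, highest in 0: that is how the sum of the orders of an atom's changing bonds stands in every 100 named atoms, in the steps computed for this set as this one was, that have two or more such bonds and are more negative at the transition state than at either end of the path; C4 is among the 95 with the lowest sum at the transition state.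

With the reacting atoms C4, H4, O1, C6, C5 and C7 closed into a ring of six at the transition state, the loss of water from the alcohol comes out with a barrier of 83.5 kcal/mol in electronic energy above the minimum at the reactant end of the path at ωB97M-V/def2-TZVP//B3LYP-D3(BJ)/def2-SVP in the gas phase.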